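`[C-:5]#[O+:2].C=C[C:1](=C)[NH2:4]`

An amino group sits on C1 in the step `[C-:5]#[O+:2].C=C[C:1](=C)[NH2:4]>>C=C[C:1](=C)[C:5](=[O:2])[NH2:4]`, and the same carbon carries a vinyl group and a methylene end. The class of this step gathers steps that start from two molecules, drawn from a public data set and recomputed alike, in each of which, as here, a carbon-carbon bond forms, a carbon-nitrogen bond forms, a carbon-nitrogen bond breaks and a carbon-oxygen triple bond becomes a double bond. Membership goes by the changing bonds and by which of them share an atom, not by what else the molecules bear; the largest member has 10 non-hydrogen atoms. Carbon monoxide, `[C-:5]#[O+:2]`, has two atoms, drawn with a formal negative charge on C5 and a formal positive charge on O2. The other molecule, `C=C[C:1](=C)[NH2:4]`, is a butadiene chain of four carbons with its amino group on an inner carbon: C1 is an alkene carbon bonded directly to N4, and N4 carries two hydrogens. C5-C1 forms and C5-N4 forms, and C1-N4 breaks. C5-O2 drops to a double bond. Both new bonds stand at C5, and the bond that breaks joins the very two atoms that C5 takes up. At the saddle point C1, C5 and N4 form a three-membered ring, with O2 outside it. In the product, `C=C[C:1](=C)[C:5]([NH2:4])=[O:2]`, C1 bears C5 in place of the nitrogen, and C5 is the carbonyl carbon of a primary amide, bonded to O2 and N4. Barriers from the separated molecules, in electronic energy, in the gas phase, on geometries optimised at B3LYP-D3(BJ)/def2-SVP. From B3LYP-D3(BJ)/def2-SVP to ωB97M-V/def2-TZVP this step's barrier goes from 77.0 kcal/mol to 85.3 kcal/mol: by +8.3 kcal/mol. That move has a median of +8.7 kcal/mol in its class (68 steps computed alike) and runs from +6.4 kcal/mol to +11.5 kcal/mol in eight of ten: this step lies inside that span. For a next step computed alike expect the barrier at ωB97M-V/def2-TZVP within 2.8 kcal/mol of its barrier at B3LYP-D3(BJ)/def2-SVP plus the class's median: it held in eight of ten or more of these steps. If nothing is added, this step's barrier at B3LYP-D3(BJ)/def2-SVP is 8.3 kcal/mol off the one at ωB97M-V/def2-TZVP; the sum with the median, 85.7 kcal/mol, is 0.4 kcal/mol off, within the allowance. The 68 steps counted include this step.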